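A forecaster looking at this step had the structures, the bonds that change, the level of theory and the medium, and it had no number of the calculation. A drawing shows atoms and their connections; it shows no energy, no distance and no bond order. The reaction as drawn is `COC(=O)[N:7]=[N+:2]=[N-:3].O=[N+]([O-])[CH:6]=[CH2:8]>>COC(=O)[N:7]1[N:2]=[N:3][CH2:8][C@@H:6]1[N+](=O)[O-]`. The step drawn here, read from left to right, is a 1,3-dipolar cycloaddition of an azide to an alkene. Partner A is `COC(=O)[N:7]=[N+:2]=[N-:3]`, which bears N2, N3 and N7, and partner B is `[CH2:8]=[CH:6][N+](=O)[O-]`, which bears C6 and C8.

In partner A the nitrogen chain runs from N7 through N2 to the terminal N3, and N7 carries the ester group. Partner B carries the nitro group on C6, and C8 is its methylene end. Two bonds form, N7-C6 and N3-C8, and the product holds a five-membered ring of N7, N2, N3, C8 and C6. In the same step N7-N2 and C6-C8 each drop to a single bond. The ester group stays on N7 and the nitro group stays on C6.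

The forecaster mistook N3 for the nucleophilic end, which in an azide is the substituted nitrogen, here N7. It reasoned that the nitro group would make C8 the electrophilic end of the alkene, because bond formation there should push electron density onto C6. From its mistaken premise about the azide, the forecaster judged N7 to be the less nucleophilic nitrogen, and it expected N7-C6 to be the longer of the two new contacts at the transition state. The forecaster expected the ester group and the nitro group to lower the occupied orbitals of their partners, so that both molecules would be electron-poor. That mismatch should keep the barrier from being very low, while the strong polarization by the nitro group and the supposedly nucleophilic terminal nitrogen should still temper it. The forecaster assumed an exothermic step with both new bonds partly formed at the transition state, and it concluded that the transition state would be central.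

Now to the calculation. The path runs in one stage. At the saddle point the reacting atoms form a ring of five atoms. How long are the two new contacts there? The optimised structure has an N3-C8 distance of 2.06 Å at the transition state. The forecast of 2.15 Å for N3-C8 was 0.09 Å too long, which counts as a hit. On the other side of the ring stands an N7-C6 distance of 2.11 Å. The forecast of 2.40 Å for N7-C6 was 0.29 Å too long. The finished ring has an N7-C6 distance of 1.42 Å at the product end of the path and an N3-C8 distance of 1.48 Å.

How far have the bonds come at the saddle point? The charges are IAO charges and the bond orders are of Wiberg's kind, in the IAO basis, at B3LYP-D3(BJ)/def2-SVP. The transition state shows N7-C6 with a bond order of 0.33 at the transition state and N3-C8 with a bond order of 0.41. The bonds already present in the partners show N7-N2 with a bond order of 1.37, C6-C8 with a bond order of 1.49 and N2-N3 with a bond order of 2.14. N7-C6 has made 33% of its change in bond order, and N3-C8 has made 41% of its change in bond order. The two forming bonds have made 37% of their change in bond order on average. The blind forecast that the transition state would be central does not hold: the transition state is early.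

The energies come next. For these, the level is B3LYP-D3(BJ)/def2-TZVP//B3LYP-D3(BJ)/def2-SVP in the gas phase, the energies are given in enthalpy and a barrier is counted from the separated molecules, unless something else is named. What does it cost to distort the two partners into their shapes at the saddle point? The electronic distortion energy of partner B at B3LYP-D3(BJ)/def2-SVP in the gas phase, 8.5 kcal/mol, is smaller than that of partner A, 24.4 kcal/mol. The balance against the attraction between them is this: the 24.4 kcal/mol of electronic energy to distort partner A, the 8.5 kcal/mol of electronic energy to distort partner B and the electronic interaction energy of -19.6 kcal/mol between them add up to the barrier of 13.3 kcal/mol in electronic energy above the separated molecules at B3LYP-D3(BJ)/def2-SVP in the gas phase.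

The frontier orbitals give a further view of the pair. Partner A has the HOMO of partner A at -8.1 eV at B3LYP-D3(BJ)/def2-SVP and the LUMO of partner A at -1.5 eV at B3LYP-D3(BJ)/def2-SVP. Partner B has the HOMO of partner B at -8.2 eV at B3LYP-D3(BJ)/def2-SVP and the LUMO of partner B at -2.7 eV at B3LYP-D3(BJ)/def2-SVP. Of the two possible pairings, the gap from the HOMO of partner A to the LUMO of partner B at B3LYP-D3(BJ)/def2-SVP, 5.4 eV, is smaller than the gap from the HOMO of partner B to the LUMO of partner A at B3LYP-D3(BJ)/def2-SVP, 6.7 eV.

Over the whole step the calculation arrives at a reaction energy that comes to -20.1 kcal/mol in enthalpy between the separate, relaxed molecules of the two sides at B3LYP-D3(BJ)/def2-TZVP//B3LYP-D3(BJ)/def2-SVP in the gas phase.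

The barrier, counted from the separated molecules, rises by 2.1 kcal/mol on the way from the gas phase into a conductor-like polarizable continuum model of acetonitrile, at B3LYP-D3(BJ)/def2-SVP, in electronic energy. With the second model, the barrier, counted from the separated molecules, moves by 0.1 kcal/mol on the way from the gas phase into the SMD (solvation model based on density) continuum model of acetonitrile, at B3LYP-D3(BJ)/def2-SVP, in electronic energy: the two values count as about the same. Likewise, the barrier, counted from the separated molecules, rises by 1.2 kcal/mol on the way from the gas phase into a conductor-like polarizable continuum model of toluene, at B3LYP-D3(BJ)/def2-SVP, in electronic energy. The companion model gives this: the barrier, counted from the separated molecules, moves by 0.4 kcal/mol on the way from the gas phase into the SMD (solvation model based on density) continuum model of toluene, at B3LYP-D3(BJ)/def2-SVP, in electronic energy: the two values count as about the same.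

How high is the barrier across the levels of theory at hand? With the saddle point and the minima on both sides kept as optimised at B3LYP-D3(BJ)/def2-SVP, the barrier in enthalpy above the separated molecules in the gas phase comes to 13.8 kcal/mol at B3LYP-D3(BJ)/def2-SVP, 17.8 kcal/mol at PBE0-D3(BJ)/def2-TZVP, 18.3 kcal/mol at ωB97X-D/def2-SVP, 23.5 kcal/mol at ωB97X-D/def2-TZVP and 18.9 kcal/mol at B3LYP-D3(BJ)/def2-TZVP. The blind forecast of 18.0 kcal/mol for the barrier in enthalpy above the separated molecules at B3LYP-D3(BJ)/def2-TZVP//B3LYP-D3(BJ)/def2-SVP in the gas phase was 0.9 kcal/mol too low, which counts as a hit. B3LYP-D3(BJ)/def2-TZVP puts this step's reaction energy too high: on the same geometries ωB97M-V/def2-TZVP gives -29.4 kcal/mol in enthalpy.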